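All four paths in this case begin from the same two molecules, the brominated furan `Br[c:4]1o[cH:8][cH:1][cH:2]1` and the aldehyde `c1coc(C[CH:5]=[O:6])c1`, and all four share one plan: the carbon-oxygen double bond of the aldehyde adds across the two ring carbons that flank the furan oxygen. One of these, C4, carries the bromine; the other, C8, carries hydrogen. One of the four reactions, as drawn, is `Br[c:4]1o[cH:8][cH:1][cH:2]1.c1coc(C[CH:5]=[O:6])c1>>Br[C@@:4]12O[C@@H:8]([CH:1]=[CH:2]1)[C@H:5](Cc1ccco1)[O:6]2`. In each case two bonds form. As drawn, C5-O6 drops to a single bond, C1-C2 rises to a double bond, and C8-C1 and C2-C4 drop to single bonds. The reacting atoms form a ring of six atoms at the transition state.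

The fork lies in which end of the aldehyde meets which ring carbon. On the two meta paths C8-C5 and C4-O6 form, giving `Br[C@:4]12[CH:2]=[CH:1][C@H:8](O1)[C@H:5](Cc1ccco1)[O:6]2` on the exo meta path and `Br[C@:4]12[CH:2]=[CH:1][C@H:8](O1)[C@@H:5](Cc1ccco1)[O:6]2` on the endo meta path. On the two ortho paths C4-C5 and C8-O6 form, giving `Br[C@:4]12[CH:2]=[CH:1][C@H:8]([O:6][C@H:5]1Cc1ccco1)O2` on the exo ortho path and `Br[C@:4]12[CH:2]=[CH:1][C@H:8]([O:6][C@@H:5]1Cc1ccco1)O2` on the endo ortho path. Within each pair the bonds are the same, and the names exo and endo, with the drawn configuration at C5, tell the two apart. Two questions stand open. How far have the new bonds come at each transition state, and how high is each barrier?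

The charges are IAO charges and the bond orders are of Wiberg's kind, in the IAO basis, at B3LYP-D3(BJ)/def2-SVP. Along the meta pairing, the optimised structure has lengths of 1.83 Å for C8-C5 and 2.05 Å for C4-O6 at the transition state of the exo meta path, and at the transition state of the exo meta path, C4-O6 is less advanced than C8-C5. Its endo counterpart has lengths of 1.80 Å for C8-C5 and 2.06 Å for C4-O6 at the transition state of the endo meta path, and C8-C5 is further along than C4-O6 at the transition state of the endo meta path. In the ortho pairing, the exo structure shows lengths of 1.94 Å for C4-C5 and 1.97 Å for C8-O6 at the transition state of the exo ortho path. Its endo counterpart shows lengths of 1.91 Å for C4-C5 and 1.97 Å for C8-O6 at the transition state of the endo ortho path. The transition state is central in all four paths.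

What do the charges look like on the aldehyde oxygen? The meta pairing has -0.50 e on O6 at the transition state of the exo meta path and -0.51 e on O6 at the transition state of the endo meta path. The ortho pairing has -0.47 e on O6 at the transition state of the exo ortho path and -0.48 e on O6 at the transition state of the endo ortho path.

Now the energies. Here the level is ωB97M-V/def2-TZVP//B3LYP-D3(BJ)/def2-SVP in the gas phase, energies are told in electronic energy and a barrier is measured from the separated molecules, save where something else is named. The meta pairing has a barrier of 22.8 kcal/mol in electronic energy above the separated molecules at ωB97M-V/def2-TZVP//B3LYP-D3(BJ)/def2-SVP in the gas phase on the exo meta path. Its endo counterpart comes to a barrier of 22.1 kcal/mol in electronic energy above the separated molecules at ωB97M-V/def2-TZVP//B3LYP-D3(BJ)/def2-SVP in the gas phase on the endo meta path. The ortho pairing shows a barrier of 24.4 kcal/mol in electronic energy above the separated molecules at ωB97M-V/def2-TZVP//B3LYP-D3(BJ)/def2-SVP in the gas phase on the exo ortho path. Its endo counterpart has a barrier of 21.2 kcal/mol in electronic energy above the separated molecules at ωB97M-V/def2-TZVP//B3LYP-D3(BJ)/def2-SVP in the gas phase on the endo ortho path.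

Across the four, the highest barrier in electronic energy above the separated molecules at ωB97M-V/def2-TZVP//B3LYP-D3(BJ)/def2-SVP in the gas phase in the series is 24.4 kcal/mol, on the exo ortho path, and the series spans a range of 3.2 kcal/mol between the lowest and the highest value of the barrier in electronic energy above the separated molecules at ωB97M-V/def2-TZVP//B3LYP-D3(BJ)/def2-SVP in the gas phase in the series. For the two endo structures, the barrier in electronic energy above the separated molecules at ωB97M-V/def2-TZVP//B3LYP-D3(BJ)/def2-SVP in the gas phase of the endo meta path and that of the endo ortho path lie 0.9 kcal/mol apart, which counts as about the same. The endo ortho path and the endo meta path lie too close to name a winner.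

What separates exo from endo within the ortho pairing? From the exo ortho path to the endo ortho path the barrier in electronic energy above the separated molecules at ωB97M-V/def2-TZVP//B3LYP-D3(BJ)/def2-SVP in the gas phase goes down by 3.2 kcal/mol, from 24.4 kcal/mol to 21.2 kcal/mol. And what separates the two pairings on the exo side? The barrier in electronic energy above the separated molecules at ωB97M-V/def2-TZVP//B3LYP-D3(BJ)/def2-SVP in the gas phase on the exo ortho path, 24.4 kcal/mol, is higher than that on the exo meta path, 22.8 kcal/mol. Across the exo meta and endo ortho structures, from the exo meta path to the endo ortho path the barrier in electronic energy above the separated molecules at ωB97M-V/def2-TZVP//B3LYP-D3(BJ)/def2-SVP in the gas phase goes down by 1.6 kcal/mol, from 22.8 kcal/mol to 21.2 kcal/mol.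

How do the four products stand against the separated starting molecules? In rising order of the reaction energy in electronic energy between the separate, relaxed molecules of the two sides at ωB97M-V/def2-TZVP//B3LYP-D3(BJ)/def2-SVP in the gas phase: the exo meta path, -3.1 kcal/mol, and the endo ortho path, -2.9 kcal/mol, and the endo meta path, -2.8 kcal/mol, and the exo ortho path, -2.2 kcal/mol, about the same.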